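`CO[C:7](=[CH2:4])/[CH:5]=[CH:3]/CCC/[CH:8]=[CH:2]/F`

I start with what is drawn. A methoxy group sits on C7. A fluorine sits on C2. C3 and C8 each carry one end of a chain of three methylene groups. The step as drawn is `CO[C:7](=[CH2:4])/[CH:5]=[CH:3]/CCC/[CH:8]=[CH:2]/F>>CO[C:7]1=[CH:5][C@@H:3]2CCC[C@H:8]2[C@H:2](F)[CH2:4]1`.

The step drawn here, read from left to right, is an intramolecular Diels-Alder reaction.

I write down the changes. Two bonds form, C4-C2 and C3-C8. C7-C5 rises to a double bond. C4-C7 drops to a single bond. C5-C3 drops to a single bond. C2-C8 drops to a single bond. The product has a five-membered ring fused to a six-membered ring, and the methoxy group stays on a ring double bond. The saddle point on this path is trans at the ring fusion.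

What should the climb cost? The forecaster expected the methoxy group to make the diene electron rich and more reactive. It reasoned that the fluorinated double bond would offer little activation. It thought the short tether would bring the ends together at small entropic cost. The forecaster judged that folding the tether would still cost some energy. It reasoned that a trans junction to a five-membered ring would be harder to reach than a cis one. The forecaster concluded that the barrier would be that of an unactivated partner with some tether cost.

The forecaster reasoned that turning two pi bonds into two sigma bonds would release a great deal of energy. It expected the trans-fused product and the lost conjugation of the methoxy diene to give part of that back.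

Time to commit to an energy. Unless the sentence names something else, read every energy as electronic energy at ωB97M-V/def2-TZVP on geometries from B3LYP-D3(BJ)/def2-SVP in the gas phase and every barrier as measured from the reactant at its lowest located minimum. The calculation gives a barrier of 33.2 kcal/mol above the reactant at its lowest located minimum, in electronic energy at ωB97M-V/def2-TZVP//B3LYP-D3(BJ)/def2-SVP in the gas phase. The blind forecast of 27.0 kcal/mol for the barrier in electronic energy above the reactant at its lowest located minimum at ωB97M-V/def2-TZVP//B3LYP-D3(BJ)/def2-SVP in the gas phase was 6.2 kcal/mol too low.

Where does the count begin? The path has a minimum of its own at the reactant end. From that starting point I get a barrier of 29.6 kcal/mol above the minimum at the reactant end of the path, in electronic energy at ωB97M-V/def2-TZVP//B3LYP-D3(BJ)/def2-SVP in the gas phase.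

Now the level of theory. Level after level on the same structures (the saddle point and the minima on both sides, from B3LYP-D3(BJ)/def2-SVP), the barrier in electronic energy above the reactant at its lowest located minimum in the gas phase reads 28.2 kcal/mol at B3LYP-D3(BJ)/def2-SVP, 30.5 kcal/mol at M06-2X/6-31G(d), 33.4 kcal/mol at M06-2X/def2-TZVP, 34.1 kcal/mol at ωB97X-D/6-311+G(d,p) and 33.2 kcal/mol at ωB97M-V/def2-TZVP. I take the shifts one at a time. Going from B3LYP-D3(BJ)/def2-SVP to M06-2X/6-31G(d)//B3LYP-D3(BJ)/def2-SVP, in electronic energy in the gas phase, raises the barrier, counted from the reactant at its lowest located minimum, by 2.3 kcal/mol. Next, going from B3LYP-D3(BJ)/def2-SVP to M06-2X/def2-TZVP//B3LYP-D3(BJ)/def2-SVP, in electronic energy in the gas phase, raises the barrier, counted from the reactant at its lowest located minimum, by 5.2 kcal/mol. Then, going from B3LYP-D3(BJ)/def2-SVP to ωB97X-D/6-311+G(d,p)//B3LYP-D3(BJ)/def2-SVP, in electronic energy in the gas phase, raises the barrier, counted from the reactant at its lowest located minimum, by 5.9 kcal/mol.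

The continuum media come last. Going from the gas phase to a conductor-like polarizable continuum model of acetonitrile at B3LYP-D3(BJ)/def2-SVP, in electronic energy, moves the barrier, counted from the reactant at its lowest located minimum, by 0.1 kcal/mol: the two values count as about the same, and going from the gas phase to the SMD (solvation model based on density) continuum model of acetonitrile at B3LYP-D3(BJ)/def2-SVP, in electronic energy, moves the barrier, counted from the reactant at its lowest located minimum, by 0.3 kcal/mol: the two values count as about the same. Going from the gas phase to a conductor-like polarizable continuum model of toluene at B3LYP-D3(BJ)/def2-SVP, in electronic energy, moves the barrier, counted from the reactant at its lowest located minimum, by 0.1 kcal/mol: the two values count as about the same, and going from the gas phase to the SMD (solvation model based on density) continuum model of toluene at B3LYP-D3(BJ)/def2-SVP, in electronic energy, moves the barrier, counted from the reactant at its lowest located minimum, by 0.2 kcal/mol: the two values count as about the same.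

Now I turn to where the step leads. I start with a -34.6 kcal/mol reaction energy between the minima at the two ends of the path, in electronic energy at B3LYP-D3(BJ)/def2-SVP in the gas phase. I then take a -38.2 kcal/mol reaction energy between the minima at the two ends of the path, in electronic energy at ωB97M-V/def2-TZVP//B3LYP-D3(BJ)/def2-SVP in the gas phase. I end on a -38.7 kcal/mol reaction energy between the reactant and the product, each at its lowest located minimum, in electronic energy at ωB97M-V/def2-TZVP//B3LYP-D3(BJ)/def2-SVP in the gas phase. The blind forecast of -36.0 kcal/mol for the reaction energy in electronic energy between the reactant and the product, each at its lowest located minimum at ωB97M-V/def2-TZVP//B3LYP-D3(BJ)/def2-SVP in the gas phase was 2.7 kcal/mol too high.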